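The first partner, `C=C[CH:6]=[C:5]=O`, carries a cumulated unit in which C5 is doubly bonded both to an oxygen atom and to C6. C6 bears one hydrogen and a vinyl group. The second partner, `[CH2:7]=[CH:8]OCC`, is a vinyl ether: C8 carries the ethoxy oxygen, and C7 is an unsubstituted methylene end. In the product `C=C[C@H:6]1[CH2:7][C@H:8](OCC)[C:5]1=O` the four labelled carbons make up a four-membered ring with the carbonyl group kept at C5. Two new bonds are needed for this: C6-C7 forms and C5-C8 forms. As drawn, C6-C5 drops to a single bond, and C8-C7 drops to a single bond as well.

From the structures alone, the forecaster reasoned that the carbonyl carbon C5 would be the electrophilic centre of the first partner. It reasoned that the ethoxy oxygen should stabilise positive charge building at C8 (a mistake for this regiochemistry, since C5 bonding first to C8 would leave that charge on C7), and that negative charge should spread over the carbonyl oxygen and C6. The forecaster concluded that the bond to C5 would be made ahead of the bond between C6 and C7. The vinyl group on C6 was thought to extend conjugation and to delay closure at that carbon. The forecaster pictured a single saddle point, and it expected a charge-separated region behind that saddle before the second bond closes, so it judged that the path would run in two stages. The forecaster judged that the transition state would be central. It expected an easy reaction between these two partners and guessed its barrier accordingly.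

Two conventions are needed for following the path: bond orders are Wiberg bond orders in the IAO basis, and energies are given in electronic energy at B3LYP-D3(BJ)/def2-SVP in the gas phase, unless something else is named, and a barrier is counted from the complex of the two partners. The place to look at the reactant end of the path is the pair of carbon-carbon contacts across the two partners: at 3% of the stretch of the path in which the bonds change the electronic energy at B3LYP-D3(BJ)/def2-SVP in the gas phase is 9.8 kcal/mol above the complex of the two partners, with C6-C7 at 2.84 Å (bond order 0.01), C5-C8 at 2.41 Å (0.09). The next question is where the top of the profile lies. The transition state comes at 45% of the stretch of the path in which the bonds change. On its position, the blind forecast that the transition state would be central holds: judged by how far the bond changes have come, the transition state is central. The height of this point comes out as a 23.3 kcal/mol barrier in electronic energy above the complex of the two partners at B3LYP-D3(BJ)/def2-SVP in the gas phase. A single-point energy on the same geometry gives a 28.4 kcal/mol barrier in electronic energy above the complex of the two partners at ωB97M-V/def2-TZVP//B3LYP-D3(BJ)/def2-SVP in the gas phase. The blind forecast of 14.0 kcal/mol for the barrier in electronic energy above the complex of the two partners at B3LYP-D3(BJ)/def2-SVP in the gas phase came out 9.3 kcal/mol too low. How do the two new bonds stand relative to each other at the saddle point? There, at the transition state, C6-C7 is less advanced than C5-C8. Regarding the sequence over the whole path, the blind forecast that C5-C8 would change before C6-C7 along the path holds: along the path C6-C7 lags behind C5-C8. Beyond the saddle point the contact to watch is the one between C6 and C7, the remaining side of the ring: at 75% of the stretch of the path in which the bonds change the electronic energy at B3LYP-D3(BJ)/def2-SVP in the gas phase is 17.4 kcal/mol above the complex of the two partners, with C6-C7 at 2.14 Å (bond order 0.63), C5-C8 at 1.55 Å (0.87). What remains is the number of stages in which these changes take place, and here the blind forecast that the path would run in two stages does not hold: along the path the bonds change in one stage.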